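`[CH3:9][OH:6].Fc1ccc([C:3](C2CC2)=[O:7])cc1>>[CH2:9]=[O:6].Fc1ccc([C@H:3](C2CC2)[OH:7])cc1`

`[CH3:9][OH:6].C1COC([C:3](C2CC2)=[O:7])O1>>[CH2:9]=[O:6].C1COC([C@H:3](C2CC2)[OH:7])O1`

Read from left to right, both reactions drawn here are of one class: each is an uncatalysed transfer of two hydrogens from an alcohol to a carbonyl group.

What stays the same in both reactions: the hydrogens come from methanol, with H9 on its carbon C9 and H6 on its oxygen O6, and the partner is a ketone with carbonyl carbon C3, carbonyl oxygen O7 and a cyclopropyl ring on C3. The bond changes are shared too. H9-C9 breaks and H9-C3 forms; O6-H6 breaks and H6-O7 forms. C9-O6 rises to a double bond, and C3-O7 drops to a single bond. The one thing changed is the second group on C3. In the 4-fluorophenyl member, that group is a benzene ring with fluorine opposite the point of attachment. In the 1,3-dioxolan-2-yl member, it is a saturated five-membered ring with two oxygens, attached through the carbon between them. Note for later: either group sits directly on C3, an atom that gains a bond. Products in both members: methanol becomes formaldehyde, and the ketone becomes a secondary alcohol, with the former H9 on C3 and the former H6 on O7.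

Which barrier is the lower is said only for gaps over 1.0 kcal/mol; the kind of energy and the medium stay the same throughout: electronic energy, in the gas phase; either member's barrier starts from the separated molecules; one set of geometries, from B3LYP-D3(BJ)/def2-SVP, serves both levels.

At M06-2X/def2-TZVP one finds a barrier of 33.3 kcal/mol for the 4-fluorophenyl member and of 27.8 kcal/mol for the 1,3-dioxolan-2-yl member: the two lie 5.5 kcal/mol apart, and the 1,3-dioxolan-2-yl member has the lower barrier.

For the 4-fluorophenyl member the barrier at ωB97M-V/def2-TZVP is 34.5 kcal/mol, for the 1,3-dioxolan-2-yl member it is 29.1 kcal/mol; the gap is 5.4 kcal/mol, and the lower barrier is the 1,3-dioxolan-2-yl member's.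

The barriers move by +1.2 kcal/mol for the 4-fluorophenyl member and by +1.3 kcal/mol for the 1,3-dioxolan-2-yl member between M06-2X/def2-TZVP and ωB97M-V/def2-TZVP; the gap between the two, counted as the 1,3-dioxolan-2-yl member's barrier less the 4-fluorophenyl member's, changes from -5.5 kcal/mol to -5.4 kcal/mol, by 0.1 kcal/mol.

With 250 pairs of 226 reactions of this class counted, a barrier's move has a median size of 1.3 kcal/mol, a gap's move one of 0.2 kcal/mol, and eight of ten gaps move by no more than 0.3 kcal/mol; where the gap is called at M06-2X/def2-TZVP, in 124 pairs, the order holds at ωB97M-V/def2-TZVP in 112, turns in none and is too close to call in 12; this pair is among those counted.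

When a further pair of the class is taken up, what the gap is at M06-2X/def2-TZVP serves as the estimate at ωB97M-V/def2-TZVP, and eight of ten stay within 0.3 kcal/mol of that; the barriers themselves move at least twice as far: 1.3 kcal/mol in the median against 0.2 kcal/mol; none of these numbers says how accurate either level is.

With 0.1 kcal/mol, the move of this pair's gap lies within the allowance of 0.3 kcal/mol; the pair's order holds: the 1,3-dioxolan-2-yl member has the lower barrier at M06-2X/def2-TZVP and at ωB97M-V/def2-TZVP.

How often such an estimate holds was counted on some computed cases of the class; for further cases it may hold less often.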